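Let us begin at the reactant end of the path, before any bond has started to change, and read what stands in front of you. The step as drawn is `[CH2:7]=[O+:6][O-:3].Clc1ccccc1CCCC[OH:1]>>Clc1ccccc1CCCC[O:1][CH2:7][O:6][OH:3]`.

The step drawn here, read from left to right, is an addition of the O-H bond of a single water or alcohol molecule across a carbonyl oxide, computed in the gas phase.

Take the left side one molecule at a time. In `[CH2:7]=[O+:6][O-:3]` you have three atoms in a row: C7 carries two hydrogens and a double bond to O6, O6 carries the formal positive charge, and O3 at the end of the row carries the formal negative charge. Then comes the alcohol, `Clc1ccccc1CCCC[OH:1]`: O1 holds H1 and stands at the end of a chain of four methylene groups, and that chain ends on a benzene ring with a chlorine atom on the neighbouring ring carbon.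

Now compare the two sides of the arrow. What is new on the right? O1 is joined to C7, and the former H1 now sits on O3. So C7-O1 forms, O3-H1 forms and O1-H1 breaks. And C7-O6? It drops to a single bond. O6 and O3 stay bonded to each other on both sides, and neither formal charge remains on the right.

The drawing leaves the timing open, and for that you need the calculation. The level is B3LYP-D3(BJ)/def2-SVP in the gas phase, the energies are given in electronic energy and a barrier is counted from the complex of the two partners, unless something else is named. Bond orders are Wiberg bond orders in the IAO basis and charges are IAO charges.

So where does the transition state lie? The transition state comes at 24% of the stretch of the path in which the bonds change. Look at C7-O1, O3-H1 and O1-H1 here: at 24% of the stretch of the path in which the bonds change, the electronic energy at B3LYP-D3(BJ)/def2-SVP in the gas phase is 3.2 kcal/mol above the complex of the two partners, with C7-O1 at 2.06 Å (bond order 0.31), O3-H1 at 1.62 Å (0.18), O1-H1 at 1.02 Å (0.69).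

How high is the climb? The calculation gives a 3.2 kcal/mol barrier at B3LYP-D3(BJ)/def2-SVP in the gas phase, in electronic energy, above the complex of the two partners. Beside it stands a 1.4 kcal/mol barrier at ωB97M-V/def2-TZVP//B3LYP-D3(BJ)/def2-SVP in the gas phase, in electronic energy, above the complex of the two partners.

How far have the three bonds changed by then? The three forming and breaking bonds have made 17% of their change in bond order at the transition state, on average: by that measure (under 40% early, over 60% late) it is early; where it lies on the way, in per cent of the stretch, is another measure.

And which of the two new bonds has come further at the transition state, C7-O1 or O3-H1? At the transition state, C7-O1 is further along than O3-H1. What about C7-O1 against the bond that breaks, O1-H1? C7-O1 is further along than O1-H1 at the transition state.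

Now the two bonds that share H1: do O3-H1 and O1-H1 change one after the other, or together? Along the path O3-H1 and O1-H1 change together. Along the path the bonds change in one stage.

Now take C7-O1, O3-H1 and O1-H1 once more: at 97% of the stretch of the path in which the bonds change, the electronic energy at B3LYP-D3(BJ)/def2-SVP in the gas phase is 35.9 kcal/mol below the complex of the two partners, with C7-O1 at 1.41 Å (bond order 0.97), O3-H1 at 0.98 Å (0.80), O1-H1 at 1.88 Å (0.06). From the point at 97% of that stretch the energy has 5.1 kcal/mol yet to fall to the minimum at the product end of the path. The step as a whole has a -41.0 kcal/mol reaction energy at B3LYP-D3(BJ)/def2-SVP in the gas phase, in electronic energy, between the minima at the two ends of the path.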